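`C[C:3](Cl)=[C:9]=O.FC(F)[CH:2]=[O:7]`

Ketene plus aldehyde, notes for later. On the ketene side, C3 carries a methyl group and a chlorine and is doubly bonded to C9. C9 is the central carbon of the ketene, with its own oxygen doubly bonded on the far side. On the aldehyde side, C2 carries one hydrogen and the difluoromethyl group and is doubly bonded to O7. Both fluorines stand on the carbon next to C2, while the chlorine stands directly on C3. The reaction as drawn: `C[C:3](Cl)=[C:9]=O.FC(F)[CH:2]=[O:7]>>C[C@@:3]1(Cl)[C:9](=O)[O:7][C@H:2]1C(F)F`.

Now go through it atom by atom. Two bonds form, and each links one partner to the other. C3-C2 forms, carbon to carbon. C9-O7 forms, carbon to oxygen. In the same step, C3-C9 drops to a single bond, and C2-O7 drops to a single bond. No bond breaks as drawn and nothing leaves, so every atom of both partners is still there on the right.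

Trace the ring in the drawn product: C3 to C9, C9 to O7, O7 to C2, and C2 back to C3. That makes a four-membered ring of three carbons and one oxygen, so the product is a four-membered lactone. O7 is the ring oxygen, and the oxygen on C9 stays outside the ring as the carbonyl oxygen. C3 now has four different neighbours: the methyl group, the chlorine, C9 and C2. C2 has four different neighbours as well: hydrogen, the difluoromethyl group, O7 and C3. The drawn product therefore has two stereocentres, and the drawing specifies both.

Each number in a solvent rests on single points at the gas-phase geometries, in electronic energy at B3LYP-D3(BJ)/def2-SVP, and is set against the gas phase; the barrier is counted from the complex of the two partners; up to 0.5 kcal/mol counts as about the same. The calculation finds a barrier of 21.5 kcal/mol in the gas phase. In kcal/mol, acetonitrile moves the barrier down 0.1 in the conductor-like model and down 0.3 in SMD, toluene down 0.1 and down 0.1: none by more than 0.5, so all four count as about the same as in the gas phase. The charges are IAO charges. The labelled atoms are C3, the outer ketene carbon; C9, the central ketene carbon; C2, the aldehyde carbon; and O7, the aldehyde oxygen: C3-C2 forms, C9-O7 forms, C3-C9 drops to a single bond, and C2-O7 drops to a single bond. At the transition state the labelled atoms bear about as much charge, signs aside, as at the reactant end of the path: within 0.10 e. Take the 8,461 steps computed alike whose labelled atoms bear about as much charge, signs aside, at the transition state, within 0.10 e: in every 100 of them acetonitrile in the conductor-like model lowers the barrier in 54, leaves it about the same in 33 and raises it in 13; this step is among the 33 with about the same barrier; in SMD acetonitrile leaves this step's barrier about the same.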